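The forecaster saw the drawn structures, the list of bonds that change, the level, the medium and what was asked. It saw no energy, no length and no bond order from the calculation.

The step as drawn is `C/[C:5](=[N:7]/[CH:1](O)[CH3:6])[NH2:8]>>[H]/[N:8]=[C:5](C)/[N:7]=[CH:1]\O.[CH4:6]`.

Read the left side as a chemist would. C5 carries a methyl group, a double bond to N7 and a single bond to N8, and N8 holds H8. N7 is joined to C1, and C1 carries a hydroxyl group and the methyl carbon C6. On the right side, C6 has left with the former H8 as methane. So C6-H8 forms, N8-H8 breaks and C1-C6 breaks. In the same step C5-N7 drops to a single bond, while C5-N8 and C1-N7 each rise to a double bond. The atoms H8, N8, C5, N7, C1 and C6 make up a ring of six in the transition state.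

The forecaster reasoned that the hydroxyl group on C1 should help, since its oxygen lone pair could ease the electron deficiency at C1 as C1-C6 lengthened. It thought C6 would be a poor hydrogen acceptor, and it judged C1-C6 to be a strong, unpolarized single bond. The forecaster concluded that breaking C1-C6 while moving H8 would be costly, and it guessed a barrier from that cost. It expected C1-C6 to be clearly stretched at the transition state, since C6 would already be turning away to take up the hydrogen. It expected N8-H8 to be lengthened but unbroken, with H8 lying between the two heavy atoms. Bond breaking and bond making should both be partly advanced, so the forecaster pictured a central transition state.

Now to the calculation. It locates a saddle point with a single imaginary frequency of 1336i cm-1, and the path runs in one stage. For the energies, unless something else is named, an energy here is an electronic energy at B3LYP-D3(BJ)/def2-SVP in the gas phase, and a barrier is counted from the minimum at the reactant end of the path. The climb to that saddle point comes out as a barrier of 59.5 kcal/mol in electronic energy above the minimum at the reactant end of the path at B3LYP-D3(BJ)/def2-SVP in the gas phase. The blind forecast of 60.0 kcal/mol for the barrier in electronic energy above the minimum at the reactant end of the path at B3LYP-D3(BJ)/def2-SVP in the gas phase lies 0.5 kcal/mol over the calculated value and counts as a hit. Across the whole step the calculation has a reaction energy in electronic energy between the minima at the two ends of the path at B3LYP-D3(BJ)/def2-SVP in the gas phase that comes to 15.3 kcal/mol.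

Next, the geometry of the reacting atoms. The hydrogen's old partner comes first: N8-H8 goes from an N8-H8 distance of 1.02 Å at the reactant end of the path to an N8-H8 distance of 1.23 Å at the transition state. The forecast of 1.30 Å for N8-H8 is 0.07 Å longer than the calculated value and counts as a hit. At the carbon skeleton, C1-C6 goes from a C1-C6 distance of 1.53 Å at the reactant end of the path to a C1-C6 distance of 2.35 Å at the transition state. The forecast of 2.15 Å for C1-C6 is 0.20 Å shorter than the calculated value. The remaining bond to watch is C6-H8, with a C6-H8 distance of 1.49 Å and a C6-H8 distance of 1.10 Å at the product end of the path. The motion across the saddle point belongs to the hydrogen: C6-H8 makes up 52% of the stretching of the three forming and breaking bonds in the imaginary mode, N8-H8 makes up 47% of the stretching of the three forming and breaking bonds in the imaginary mode, and C1-C6 makes up 1% of the stretching of the three forming and breaking bonds in the imaginary mode.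

Then the electrons, where bond orders are Wiberg bond orders in the IAO basis and charges are IAO charges. The methyl carbon C6 runs from -0.40 e on C6 at the reactant end of the path to -0.65 e on C6 at the transition state. The migrating hydrogen runs from 0.27 e on H8 at the reactant end of the path to 0.23 e on H8 at the transition state.

How far has each bond come? The three bonds that form or break stand at an N8-H8 bond order of 0.52, a C6-H8 bond order of 0.37 and a C1-C6 bond order of 0.30. Around the ring, the optimised structure has a C5-N8 bond order of 1.49, a C5-N7 bond order of 1.37 and a C1-N7 bond order of 1.44. C6-H8 has covered 39% of the way to its product bond order, and N8-H8 has covered 40% of the way to its product bond order. C1-C6 has covered 70% of the way to its product bond order. The three forming and breaking bonds have made 50% of their change in bond order on average, with a synchronicity of 0.80 at the transition state. The blind forecast that the transition state would be central holds: this is a central transition state.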